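Which bonds have to be made and which have to be broken in `CO[C:4]#[CH:7].N#CCO[BH:6]OCC#N>>CO[C:4](=[CH2:7])[B:6](OCC#N)OCC#N`?

Two bonds have to be made, C4-B6 and C7-H6, and one has to be broken, B6-H6. The step drawn here, read from left to right, is a hydroboration of an alkyne by a free monomeric borane, boron and hydrogen adding to one side over four centres.

Take the left side one molecule at a time. The alkyne is `CO[C:4]#[CH:7]`, and C4 and C7 are the two carbons of its triple bond. C4 carries a methoxy group through the oxygen atom, and C7, the terminal carbon, carries one hydrogen. The borane is `N#CCO[BH:6]OCC#N`, in which B6 has three neighbours: the hydrogen H6 and two oxygen atoms. Each of those oxygen atoms bears a cyanomethyl group, a methylene carbon joined to a cyano group.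

The right side is a single molecule, `CO[C:4](=[CH2:7])[B:6](OCC#N)OCC#N`, an alkene with a boron substituent. In it H6 has passed from B6 to C7, and C7 is a methylene end with two hydrogens. C4 has three neighbours: C7, the oxygen atom of the methoxy group, and B6. The link between C4 and C7 is drawn triple on the left and double on the right. B6 again has three neighbours, which are now C4 and the two oxygen atoms.

All energies are electronic energies in the gas phase; both levels are run on one set of geometries, from B3LYP-D3(BJ)/def2-SVP; by reaction energy is meant the difference between the separate, relaxed molecules of the two sides. This step's reaction energy reads -57.6 kcal/mol at B3LYP/def2-SVP and -63.8 kcal/mol at B3LYP-D3(BJ)/def2-SVP: the reaction energy shifts by -6.2 kcal/mol. Among the 104 steps counted for this class, the shift has a median of -5.3 kcal/mol, eight of ten from -8.0 kcal/mol to -4.2 kcal/mol; among those counted, this step lies inside that span. Given a further step of the class, the class's rule gives that step's reaction energy at B3LYP-D3(BJ)/def2-SVP as the one at B3LYP/def2-SVP less 5.3 kcal/mol, usually to within 2.7 kcal/mol, that span's farthest reach from its median; that margin is on the change of level alone. Worked on this step, -57.6 kcal/mol less 5.3 kcal/mol makes -62.9 kcal/mol; the value computed at B3LYP-D3(BJ)/def2-SVP is -63.8 kcal/mol; the difference, 0.9 kcal/mol, is inside the margin.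

How often such an estimate holds was counted on some computed cases of the class; for further cases it may hold less often.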